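A: On seeing `CC/N=N/N` beside `C[CH-]NN=[NH2+]`, the forecaster thought at once of a hydrogen shift between neighbouring atoms. The labelled reaction is `C[CH2:6]/[N:2]=[N:4]/N>>C[CH-:6][NH:2][N:4]=[NH2+]`.

B: What do the drawings themselves say?

A: In the reactant H6 is bonded to C6, the carbon that bears the methyl group. In the product the former H6 is bonded to N2. C6-H6 breaks and N2-H6 forms. The product is drawn with a formal negative charge on C6 and a formal positive charge on the terminal nitrogen. At the saddle point the reacting atoms C6, H6 and N2 form a ring of three atoms.

B: And what did the forecaster make of that ring?

A: The forecaster reasoned that a hydrogen bridging two adjacent atoms in a three-membered arrangement should be costly in itself. It reasoned further that the shift would separate charge with nothing around the molecule to steady either charged site. The forecaster judged that the methyl group would unsettle the developing carbanion slightly, and that only the spreading of positive charge over the nitrogen chain would help the product.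

B: Which guesses came from this?

A: The forecaster concluded that the reaction should be strongly uphill, and it expected a very high barrier. It expected a late transition state. The carbon-hydrogen bond should be stretched beyond its usual length, and the forecaster pictured the nitrogen-hydrogen bond as shortened toward its final value. The hydrogen was expected to bridge closer to nitrogen than to carbon.

B: Then the geometry. Where does H6 stand at the saddle point?

A: The calculation gives 1.18 Å for N2-H6 and 1.49 Å for C6-H6 at the transition state.

B: Distances are one measure. What about bond orders?

A: A word on definitions: bond orders are Wiberg bond orders in the IAO basis and charges are IAO charges, at B3LYP-D3(BJ)/def2-SVP on the data set's geometries. The calculation gives N2-H6 with a bond order of 0.54 at the transition state and C6-H6 with a bond order of 0.32. On how far each has come: N2-H6 has made 65% of its change in bond order, and C6-H6 has made 66% of its change in bond order.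

B: And set side by side?

A: C6-H6 and N2-H6 are about equally far along at the transition state. The calculation also gives a synchronicity of 0.99 at the transition state.

B: Do the neighbouring bonds take part?

A: The calculation finds C6-N2 with a bond order of 1.21 at the transition state and N4-N2 with a bond order of 1.49. The charges there show C6 with a charge of -0.14 e, H6 with a charge of 0.25 e and N2 with a charge of -0.15 e.

B: Now the energies. Under which convention?

A: For the energies, what follows is electronic energy at B3LYP-D3/TZVP in the gas phase wherever nothing else is named, with each barrier counted from the reactant as the data set optimised it on its own. The RGD1 data set reports no path followed from this saddle point at a DFT level; it assigned the saddle point to this reaction with a trained classifier; the energies, at B3LYP-D3/TZVP, are the set's own, and the bond orders and charges are ours, at B3LYP-D3(BJ)/def2-SVP on the set's geometries.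

B: How high is the climb?

A: The calculation gives a barrier in electronic energy at B3LYP-D3/TZVP in the gas phase (above the reactant as the data set optimised it on its own) that comes to 70.0 kcal/mol.

B: And the two sides against each other?

A: The calculation gives a 28.4 kcal/mol reaction energy in electronic energy at B3LYP-D3/TZVP in the gas phase (between the molecules of the two sides, each as the data set optimised it on its own). For the way back it gives a reverse barrier of 41.6 kcal/mol in electronic energy at B3LYP-D3/TZVP in the gas phase (above the product as the data set optimised it on its own).

B: Take the verdicts one at a time. The barrier?

A: On the barrier: the blind forecast of 72.0 kcal/mol for the barrier in electronic energy at B3LYP-D3/TZVP in the gas phase (above the reactant as the data set optimised it on its own) came out 2.0 kcal/mol too high, which counts as a hit.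

B: The position of the saddle point?

A: On that: the blind forecast that the transition state would be late holds: this is a late transition state.

B: The forming bond?

A: On N2-H6: the blind forecast of 1.22 Å for N2-H6 at the transition state came out 0.04 Å too long, which counts as a hit.

B: And the breaking one?

A: On C6-H6: the forecast of 1.50 Å for C6-H6 came out 0.01 Å too long, which counts as a hit.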